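`COc1ccccc1N1CCN(CCN(C[C:5]#[CH:9])[C@@H]2CCc3nc(N)sc3C2)CC1.COc1ccc([N:7]=[N+:6]=[N-:2])cc1`

C9-N7 and C5-N2 have to form, and no bond has to break: that much can be read off `COc1ccccc1N1CCN(CCN(C[C:5]#[CH:9])[C@@H]2CCc3nc(N)sc3C2)CC1.COc1ccc([N:7]=[N+:6]=[N-:2])cc1>>COc1ccc(-[n:7]2[cH:9][c:5](CN(CCN3CCN(c4ccccc4OC)CC3)[C@@H]3CCc4nc(N)sc4C3)[n:2][n:6]2)cc1`. What sits on these atoms? C5 and C9 belong to the substrate; N7, N6 and N2 belong to the anisyl azide. C9 carries the alkyne's one hydrogen. C5 carries a methylene group, which joins it to a tertiary amine nitrogen and through that to the rest of the substrate. On the other partner, N7 bears the aryl ring with its methoxy group, N2 is the terminal nitrogen with no substituent, and N6 stands between them. In the product C9, C5, N2, N6 and N7 form one ring, with the hydrogen on C9, the methylene group on C5 and the aryl ring on N7.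

The reaction is a cycloaddition of an azide to a terminal alkyne that gives the 1,4-triazole. The origin of both geometries and energies is OrbMol v2 (a neural network potential). The potential was trained to match ωB97M-V/def2-TZVPD. Geometries and energies both include a correction from a small network trained on related steps at the potential's target DFT level.

Distances are a matter for the calculation. Do the new contacts have equal length at the transition state? C9-N7 at the saddle, 2.12 Å, is shorter than C5-N2, 2.17 Å. For comparison, the calculation returns C9-N7 of length 1.35 Å in the path's last minimum and C5-N2 measuring 1.36 Å at the product end of the path.

Distance is one thing and bonding another. How much bonding do those contacts carry? Here GFN2-xTB supplied charges and Wiberg bond orders. The two contacts come out with a C9-N7 bond order of 0.24 at the saddle point and a C5-N2 bond order of 0.26.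

The drawing keeps C9-C5, N7-N6 and N6-N2 as ring bonds of the product, and their bond orders are open. What are the values at the same saddle point? Those values are a C9-C5 bond order of 2.58 at the saddle, an N7-N6 bond order of 1.43 and an N6-N2 bond order of 2.09.

Bond orders leave a separate matter open. Does charge pass between the molecules, and in which direction? The substrate has given up electron density at the saddle point, and the anisyl azide has taken up electron density at the transition state.

Only now comes the energy: what is the barrier, and where does the step finish? For both numbers, gas-phase electronic energy is meant, counted from the separated molecules. The calculation puts the step at an activation barrier of 19.5 kcal/mol. The reaction closes with a -70.7 kcal/mol reaction energy between the separate, relaxed molecules of the two sides. One starting conformer stands behind the barrier.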